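The ring of atoms in which the bonds change stands at the saddle point of `C[C:2](N)([OH:4])[CH:7](C)[C:8](C)(C)C>>C[C:2](N)([CH:7](C)[OH:4])[C:8](C)(C)C`, and it holds four atoms: C2, C8, C7 and O4. What changes in this step is this: a carbon-carbon bond forms, a carbon-oxygen bond forms, a carbon-carbon bond breaks and a carbon-oxygen bond breaks; the class of this step holds steps that start from one molecule, taken from two public data sets and computed anew, that share one pattern of such changes with it. The class takes in which changing bonds share an atom and leaves out all else in a structure; in size the members go up to 10 non-hydrogen atoms.

What is the starting molecule? It is a single open-chain molecule with eight carbon atoms, one nitrogen and one oxygen, and it holds no ring as drawn. Two neighbouring carbons, C2 and C7, are joined by a single bond.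

What sits on C2? This carbon bears a methyl group, an amino group and the hydroxyl group whose oxygen is O4. With C7 that makes four non-hydrogen neighbours, and C2 carries no hydrogen.

What sits on C7? This carbon bears one hydrogen, a methyl group and C8. C8 is the quaternary carbon of a tert-butyl group: it carries three methyl groups and has C7 as its fourth neighbour.

Which bonds change, and between which atoms? C2-O4 breaks and C8-C7 breaks; C2-C8 forms and C7-O4 forms. Each of C2, C7, C8 and O4 stands in two of these four bonds.

What is new in the product? C2 now bears the tert-butyl group, held by C2-C8, a new bond, and C7 now bears the hydroxyl group, held by C7-O4, a new bond. In the reactant the nitrogen and the oxygen share C2; in the product they stand on the neighbouring carbons C2 and C7.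

The two barriers told here count from the minimum at the reactant end of the path; in this class one molecule passes through the saddle point; all at B3LYP-D3(BJ)/def2-SVP, geometries and harmonic frequencies too, as an ideal gas at 298.15 K and 1 atm. A free energy of activation holds more than the electronic barrier: the changes in zero-point energy and thermal enthalpy, and the entropy change times minus the temperature. This step has an electronic barrier of 90.7 kcal/mol; in free energy it stands at 84.1 kcal/mol: a correction of -6.6 kcal/mol. 92 steps of the class are counted: their median correction is -4.9 kcal/mol, and four of five run from -6.5 kcal/mol to -2.4 kcal/mol; this step's correction lies under that range. A margin of 2.5 kcal/mol around the electronic barrier less 4.9 kcal/mol took in at least four in five of these steps: keep it for a further step. 90.7 kcal/mol less 4.9 kcal/mol leaves 85.8 kcal/mol; computed: 84.1 kcal/mol; the gap, 1.7 kcal/mol, lies inside the margin; the margin is the longer of that range's two sides from the median, so a step beyond the end nearer the median can still lie inside it. B3LYP-D3(BJ)/def2-SVP puts this step's electronic barrier too low: on the same geometries ωB97M-V/def2-TZVP gives 98.0 kcal/mol.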